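Which bonds change when this acid meets this carbodiimide, and what sits on the atoms that react?

Start with the groups in the drawing: `C[N:1]=[C:5]=[N:4]c1ccoc1.C[C:7](=[O:2])[OH:8]>>C[NH:1]/[C:5](=[N:4]/c1ccoc1)[O:2][C:7](C)=[O:8]`.

The step drawn here, read from left to right, is an addition of a carboxylic acid to a carbodiimide over a ring of six, giving the O-acylisourea.

The left side holds two molecules. In the carbodiimide, N1 carries a methyl group and N4 carries a furan ring through one of the ring carbons, and the carbon between these two nitrogens, C5, bears no hydrogen. In the acid, C7 carries a methyl group, O2 is the carbonyl oxygen, and O8 is the hydroxyl oxygen, with H8 on it.

The right side holds one molecule, the O-acylisourea. Two bonds are new there. N1-H8 forms, and this puts the acid's hydrogen on the nitrogen with the methyl group. C5-O2 forms, and this ties the central carbon of the carbodiimide to the carbonyl oxygen of the acid. One bond is gone: O8-H8 breaks. N1-C5 drops to a single bond. O2-C7 also drops to a single bond, and C7-O8 rises to a double bond. O8 is now the carbonyl oxygen of the product, and O2 is the link between C5 and C7.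

In this class two molecules become one; everything here is at B3LYP-D3(BJ)/def2-SVP in the gas phase, the geometries and harmonic frequencies too; both reaction energies are taken between the separate, relaxed molecules of the two sides, the reactant side's energy being taken off the product side's. This step has an electronic reaction energy of -22.1 kcal/mol; with zero-point energy it stands at -19.4 kcal/mol: a correction of +2.7 kcal/mol. Joining two molecules into one turns part of their free motion into vibrations; each vibration holds zero-point energy even at absolute zero, and the product side carries more of that energy. Over 22,029 computed steps of every class in which two molecules become one (up to 28 non-hydrogen atoms), +4.5 kcal/mol is the median correction, and from +3.4 kcal/mol to +5.6 kcal/mol lie four in five; where no class is known, add 4.5 kcal/mol to the electronic reaction energy and keep a margin of 1.1 kcal/mol. That count is mostly of cycloadditions, though, and a whole class of any kind can lie outside its margin. Among 49 counted steps of this class the median correction is +2.6 kcal/mol; +2.4 kcal/mol to +2.9 kcal/mol holds four in five; this step's own correction lies inside that range. Knowing the class sharpens the estimate: add 2.6 kcal/mol to the electronic reaction energy of a further step to reach the one with zero-point energy, margin 0.3 kcal/mol, as far as that range reaches from the median; neither margin says how accurate a reaction energy is at this level: each measures the spread of the correction. On this step the coarser rule gives -17.6 kcal/mol against -19.4 kcal/mol computed: 1.8 kcal/mol apart, outside the coarser rule's margin of 1.1 kcal/mol. Worked with the class's median, -22.1 kcal/mol plus 2.6 kcal/mol comes to -19.5 kcal/mol, 0.1 kcal/mol from the computed -19.4 kcal/mol, inside the class's margin of 0.3 kcal/mol; of the two the class's rule lands nearer.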